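On the left of `C[N:4]([Cl:3])[B-:6]1([c:2]2cccnc2)OCCO1>>C[N:4]([B:6]1OCCO1)[c:2]1cccnc1.[Cl-:3]`, B6 carries a formal negative charge and four groups: two ring oxygens, the pyridine ring through its carbon C2, and N4. N4 in turn bears a methyl group and Cl3. On the right, C2 sits on N4, B6 has three neighbours, and Cl3 stands alone as chloride. Three bonds change: C2-N4 forms, while C2-B6 and N4-Cl3 break.

The step drawn here, read from left to right, is a shift of carbon from boron to nitrogen with loss of chloride.

The forecaster reasoned that the negative charge would make boron eager to give up a group and return to planar, three-coordinate form. It reasoned that chloride should be an excellent leaving group and the nitrogen-chlorine bond weak. The forecaster thought that the pyridine nitrogen would make the ring a slightly more reluctant group to shift than a plain phenyl ring, but expected only a small rise in the barrier. The forecaster concluded that the barrier should be low. A weak nitrogen-chlorine bond and a carbon-boron bond should give way to a strong carbon-nitrogen bond and a boron-nitrogen bond with double-bond character. The forecaster expected the negative charge to move onto chloride and the tetrahedral boron to relax, so that the step should run strongly downhill.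

How high is this step, and which number answers that? Here the level is ωB97M-V/def2-TZVP//B3LYP-D3(BJ)/ma-def2-SVP (with p functions on hydrogen) in a conductor-like polarizable continuum model of tetrahydrofuran, energies are told in electronic energy and a barrier is measured from the reactant at its lowest located minimum, save where something else is named; the geometries were optimised in that medium too. The calculation places the saddle point behind a 22.3 kcal/mol barrier in electronic energy above the reactant at its lowest located minimum at ωB97M-V/def2-TZVP//B3LYP-D3(BJ)/ma-def2-SVP (with p functions on hydrogen) in a conductor-like polarizable continuum model of tetrahydrofuran. The blind forecast of 15.0 kcal/mol for the barrier in electronic energy above the reactant at its lowest located minimum at ωB97M-V/def2-TZVP//B3LYP-D3(BJ)/ma-def2-SVP (with p functions on hydrogen) in a conductor-like polarizable continuum model of tetrahydrofuran lies 7.3 kcal/mol under the calculated value.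

The bare electronic energy is only the first rung of a ladder. The next rung is a 21.2 kcal/mol barrier in electronic energy with zero-point energy above the reactant at its lowest located minimum at ωB97M-V/def2-TZVP//B3LYP-D3(BJ)/ma-def2-SVP (with p functions on hydrogen) in a conductor-like polarizable continuum model of tetrahydrofuran. Thermal terms then bring a 21.4 kcal/mol barrier in enthalpy above the reactant at its lowest located minimum at ωB97M-V/def2-TZVP//B3LYP-D3(BJ)/ma-def2-SVP (with p functions on hydrogen) in a conductor-like polarizable continuum model of tetrahydrofuran. Beyond that rung the calculation has a 20.9 kcal/mol barrier in free energy (harmonic, 1 atm) above the reactant at its lowest located minimum at ωB97M-V/def2-TZVP//B3LYP-D3(BJ)/ma-def2-SVP (with p functions on hydrogen) in a conductor-like polarizable continuum model of tetrahydrofuran.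

The treatment of low modes after Grimme gives each vibration an entropy between that of a harmonic oscillator and that of a free rotor, closer to the rotor the softer the vibration, while zero-point energy and enthalpy stay harmonic. With that treatment the step shows a 20.8 kcal/mol barrier in free energy (low modes after Grimme, 1 atm) above the reactant at its lowest located minimum at ωB97M-V/def2-TZVP//B3LYP-D3(BJ)/ma-def2-SVP (with p functions on hydrogen) in a conductor-like polarizable continuum model of tetrahydrofuran.

The standard state is the remaining choice. The harmonic treatment then gives a 20.9 kcal/mol barrier in free energy (harmonic, 1 M) above the reactant at its lowest located minimum at ωB97M-V/def2-TZVP//B3LYP-D3(BJ)/ma-def2-SVP (with p functions on hydrogen) in a conductor-like polarizable continuum model of tetrahydrofuran. Its counterpart after Grimme is a 20.8 kcal/mol barrier in free energy (low modes after Grimme, 1 M) above the reactant at its lowest located minimum at ωB97M-V/def2-TZVP//B3LYP-D3(BJ)/ma-def2-SVP (with p functions on hydrogen) in a conductor-like polarizable continuum model of tetrahydrofuran.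

From where is the climb counted? Each of these barriers starts from the reactant at its lowest located minimum. The minimum at the reactant end of the path is a starting point of its own, and from it the calculation has a 22.3 kcal/mol barrier in electronic energy above the minimum at the reactant end of the path at ωB97M-V/def2-TZVP//B3LYP-D3(BJ)/ma-def2-SVP (with p functions on hydrogen) in a conductor-like polarizable continuum model of tetrahydrofuran.

Where does the step lead? The calculation reports a reaction energy that comes to -59.8 kcal/mol in electronic energy between the separate, relaxed molecules of the two sides at ωB97M-V/def2-TZVP//B3LYP-D3(BJ)/ma-def2-SVP (with p functions on hydrogen) in a conductor-like polarizable continuum model of tetrahydrofuran. The blind forecast of -45.0 kcal/mol for the reaction energy in electronic energy between the separate, relaxed molecules of the two sides at ωB97M-V/def2-TZVP//B3LYP-D3(BJ)/ma-def2-SVP (with p functions on hydrogen) in a conductor-like polarizable continuum model of tetrahydrofuran lies 14.8 kcal/mol over the calculated value. The path carries a reaction energy that comes to -64.1 kcal/mol in electronic energy between the minima at the two ends of the path at ωB97M-V/def2-TZVP//B3LYP-D3(BJ)/ma-def2-SVP (with p functions on hydrogen) in a conductor-like polarizable continuum model of tetrahydrofuran. It also shows a reaction energy that comes to -73.3 kcal/mol in electronic energy between the minima at the two ends of the path at B3LYP-D3(BJ)/ma-def2-SVP (with p functions on hydrogen) in a conductor-like polarizable continuum model of tetrahydrofuran.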